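`C1CC1[N+:8](=[CH2:4])[O-:1].FC(F)[C:3]#[CH:7]>>FC(F)[C:3]1=[CH:7][O:1][N:8](C2CC2)[CH2:4]1`

`C1CC1[N+:8](=[CH2:4])[O-:1].N#CC[C:3]#[CH:7]>>N#CC[C:3]1=[CH:7][O:1][N:8](C2CC2)[CH2:4]1`

As drawn, from left to right, either reaction is a 1,3-dipolar cycloaddition of a nitrone to an alkyne.

What stays the same in the difluoromethyl member and the cyanomethyl member is the nitrone and the way it joins the alkyne. The nitrone is a chain of three atoms: a methylene carbon, C4, double-bonded to N8, and N8 single-bonded to O1. N8 carries a positive formal charge and the cyclopropyl ring; O1 carries a negative formal charge. The partner in each case is a terminal alkyne, with C7 as the end carbon holding its hydrogen and C3 as the inner carbon holding the substituent. Two bonds form: C4-C3 and O1-C7. No atom leaves and no bond is cut outright as drawn: C4-N8 drops to a single bond, and C3-C7 goes from a triple bond to a double bond. The one change between the members is the group on C3, an atom that gains a bond in the reaction. The difluoromethyl member has a carbon with two fluorines and a hydrogen there; the cyanomethyl member has a methylene carrying a cyano group. Each product is a neutral five-membered ring of O1, N8, C4, C3 and C7, with the cyclopropyl ring on N8 and the member's group on C3.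

Both media use one set of geometries, optimised in the gas phase; the barriers are given in electronic energy, all of them at B3LYP-D3(BJ)/def2-SVP; a gap is called only where it is larger than 1.0 kcal/mol; a barrier means, for both members, the height above the separated molecules.

In the gas phase the barrier is 5.1 kcal/mol for the difluoromethyl member and 7.5 kcal/mol for the cyanomethyl member; the difluoromethyl member's is the lower by 2.4 kcal/mol.

In a conductor-like polarizable continuum model of acetonitrile one finds a barrier of 8.1 kcal/mol for the difluoromethyl member and of 11.5 kcal/mol for the cyanomethyl member, a gap of 3.4 kcal/mol with the difluoromethyl member as the lower.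

The change from the gas phase to the conductor-like model of acetonitrile moves the difluoromethyl member's barrier by +3.0 kcal/mol and the cyanomethyl member's by +4.0 kcal/mol; the gap, the cyanomethyl member's barrier less the difluoromethyl member's, goes from +2.4 kcal/mol to +3.4 kcal/mol: a move of 1.0 kcal/mol.

Over 334 counted pairs, made of 339 reactions of this class, a single barrier moves by a median of 4.0 kcal/mol, the gap of a pair by a median of 0.4 kcal/mol, signs left aside; eight of ten gaps stay within 0.8 kcal/mol; the order that is called in the gas phase, in 224 pairs, stands in the conductor-like model of acetonitrile in 197, is turned round in 1 and is too close to call in 26; the count takes in this pair too.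

Turning to a further pair of the class, take the gap in the gas phase as the estimate of the gap in the conductor-like model of acetonitrile, usually to within 0.8 kcal/mol; a barrier by itself moves by 4.0 kcal/mol in the median, at least twice as far as a gap (0.4 kcal/mol); the 0.8 kcal/mol comes from the spread of the gaps' moves and says nothing of the error of the continuum model.

The gap of this pair moves by 1.0 kcal/mol, which lies beyond the 0.8 kcal/mol that covers eight cases of ten; the difluoromethyl member has the lower barrier in the gas phase and in the conductor-like model of acetonitrile alike: the order holds.

How often such an estimate holds was counted on some computed cases of the class; for further cases it may hold less often.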